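Problem. The reactant `C[CH2:9][NH:5][CH:8]([OH:7])C(=O)O` carries an ethyl group on N5 and a hydroxyl group on C8, and it is asked to split as `C[CH2:9][NH:5][CH:8](C(=O)O)[OH:7]>>[H]/[N:5]=[CH:8]/C(=O)O.C[CH2:9][OH:7]`. How high is the barrier above the reactant, and what are the lengths of C9-O7, C9-N5 and O7-C8 at the transition state? The saddle point and the energies are the RGD1 data set's: electronic energies at B3LYP-D3/TZVP in the gas phase, each side as the set optimised it, each molecule on its own. The set assigned the saddle point to this reaction with a trained classifier and reports no path followed from it at a DFT level. Bond orders (Wiberg, IAO basis) and IAO charges are ours, at B3LYP-D3(BJ)/def2-SVP on the set's geometries.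

Solution. Read the structures side by side. In the reactant the ethyl carbon C9 sits on N5, and O7 sits on C8. In the products C9 is bonded to O7 as ethanol, and what remains is an imine acid. So C9-O7 forms, C9-N5 breaks, O7-C8 breaks, and C8-N5 rises to a double bond. Both N5 and O7 keep their own hydrogen. The reacting atoms N5, C8, O7 and C9 make a ring of four atoms at the transition state.

What would one expect from that? The forecaster reasoned that C9 is attacked by oxygen from the same side from which nitrogen departs, and it reasoned that a saturated carbon takes this badly. It also thought that the acid group next to C8 should work against positive charge there, and that charge separation should be costly with no medium around. A very high barrier was therefore expected. The forecaster pictured the nitrogen lone pair pushing the hydroxyl group out, so that O7-C8 should be largely broken. C9-N5 should also be strongly stretched, but the forecaster argued that a primary carbon could support only limited cationic character.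

For the climb, the calculation finds a barrier of 85.6 kcal/mol above the reactant. The blind forecast of 85.0 kcal/mol for the barrier lies 0.6 kcal/mol under the calculated value and counts as a hit. The two sides differ by a reaction energy that comes to 18.1 kcal/mol, and the way back has a reverse barrier of 67.5 kcal/mol above the separate products.

Now the geometry of the four-atom ring, which has 2.06 Å for C9-O7 and 2.42 Å for C9-N5 and 1.54 Å for O7-C8 at the transition state. On the ethyl-nitrogen distance: the forecast of 2.05 Å for C9-N5 is 0.37 Å shorter than the calculated value. As for the hydroxyl carbon-oxygen bond, the forecast of 2.20 Å for O7-C8 is 0.66 Å longer than the calculated value. The bond orders speak to these two breaking bonds as well: the bond order of C9-N5 at the transition state, 0.39, is smaller than that of O7-C8, 0.75.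

Answer: a barrier of 85.6 kcal/mol above the reactant at B3LYP-D3/TZVP; C9-O7 at 2.06 Å and C9-N5 at 2.42 Å and O7-C8 at 1.54 Å at the transition state.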